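Bonds at stake in `C[C@@H]1[C@@H](Sc2ccccc2)[C@@H:7]2[CH:4]=[N:6][C@H:9]1[N:2]=[N:8]2>>C[C@@H]1[C@@H](Sc2ccccc2)[CH:7]=[CH:4][N:6]=[CH:9]1.[N:8]#[N:2]`: C7-N8 and N2-C9 break, and no pair of atoms becomes newly joined. The step drawn here, read from left to right, is a retro-Diels-Alder loss of dinitrogen from the bridged adduct of an azine and an alkene or allene. The reactant is a bicycle with C7 and C9 as bridgeheads, each carrying one hydrogen, and three two-atom bridges run between them. In one bridge, C4 and N6 are joined by a carbon-nitrogen double bond: C4 is bonded to C7 and carries a hydrogen, while N6 is bonded to C9 and carries none. The second bridge holds the two nitrogens, N8 on C7 and N2 on C9, with a nitrogen-nitrogen double bond between them. The third bridge is a pair of saturated carbons that have no labels. The one on C7 carries a hydrogen and a sulfur, and that sulfur holds a phenyl ring; the one on C9 carries a hydrogen and a methyl group. Any two bridges close a six-membered ring. The two nitrogens end up as `[N:8]#[N:2]`, with N8-N2 now a triple bond. The other product, `C[C@H]1[CH:9]=[N:6][CH:4]=[CH:7][C@@H]1Sc1ccccc1`, is a monocycle: a six-membered ring containing N6 as its one nitrogen. C7-C4 rises to a double bond, C9-N6 rises to a double bond, and N6-C4 drops to a single bond. C7, C4 and C9 each bear one hydrogen in this ring, and N6 bears none. In this class one molecule passes through the saddle point; level, geometries and harmonic frequencies: B3LYP-D3(BJ)/def2-SVP, gas phase; both barriers count from the reactant at its lowest located minimum. No vibration is ever at rest; what all of them keep at absolute zero is the zero-point energy, and its change enters the barrier. For this step the calculation gives 7.9 kcal/mol in electronic energy and 5.8 kcal/mol with zero-point energy: its correction is -2.1 kcal/mol. The median of the corrections over 562 counted steps of this class is -1.9 kcal/mol; between -2.0 kcal/mol and -1.7 kcal/mol lie four of five; the step told here lies under that range. The class's lesson for a further step: electronic barrier less 1.9 kcal/mol for the barrier with zero-point energy; a margin of 0.2 kcal/mol covered at least four in five counted steps. For this step the median correction gives 6.0 kcal/mol, the computed barrier 5.8 kcal/mol: a gap of 0.2 kcal/mol, inside the margin; the margin is the longer of that range's two sides from the median, so a step beyond the end nearer the median can still lie inside it.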